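What could the forecaster see, and what was hidden from it? It saw the open chain `C/[CH:2]=[C:8](O)/[CH:3]=[N:7]\O` and the ring `C[CH:2]1[N:7](O)[CH:3]=[C:8]1O`, the list of bonds that change, and the method to be used. It saw no energy, no length and no bond order.

The drawn structures already say a good deal. C2 carries a methyl group and is doubly bonded to C8, which bears a hydroxyl group. C8 is joined to C3, and C3 is doubly bonded to N7, which bears the second hydroxyl group. C2 and N7 are the two ends of this chain of four atoms. In the product C2-N7 forms, so a ring of four atoms closes. C8-C2 drops to a single bond, C8-C3 rises to a double bond, and C3-N7 drops to a single bond.

How high should the climb be? The forecaster reasoned that closing so small a ring would cost energy and that the conjugation of the open chain would be given up. It argued that the reverse opening should have a barrier of its own, so that the forward closure would have to pay that barrier and the energy of reaction on top. It thought that the methyl group on C2 would give no electronic help. In the forecaster's view the two hydroxyl groups would not ease the bond formation either. Where should the saddle point lie? The forecaster reasoned that a step costing this much energy should have a transition state that looks like the product, and it guessed a late one. It expected the two ends to be close already at that point, somewhat closer than two carbon ends would be in a closure of the same kind.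

What has to be known before anything else is whether the closure happens in a single event. In the calculation, the path runs in one stage, and the saddle point carries a single imaginary frequency of 572i cm-1; its reacting atoms form a ring of four.

The next question is how close the two ends stand there. The optimised saddle point has C2-N7 at 2.20 Å at the transition state, against C2-N7 at 1.53 Å at the product end of the path. On that distance: the blind forecast of 2.05 Å for C2-N7 at the transition state was 0.15 Å too short, which counts as a hit.

A distance alone does not tell how much of a bond exists, and for that a definition is needed: the charges are IAO charges and the bond orders are of Wiberg's kind, in the IAO basis, at B3LYP-D3(BJ)/def2-SVP. With it, the new contact shows a C2-N7 bond order of 0.52 at the transition state. The three bonds of the chain show a C8-C2 bond order of 1.24, a C8-C3 bond order of 1.52 and a C3-N7 bond order of 1.26. How far along is the new bond on its own scale? Counted that way, C2-N7 has covered 53% of the way to its product bond order. The blind forecast that the transition state would be late does not hold: the transition state is central.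

Does charge move between the two ends on the way? C2 bears a charge of -0.24 e on C2 at the reactant end of the path and a charge of -0.14 e on C2 at the transition state. N7 bears a charge of -0.05 e on N7 at the reactant end of the path and a charge of -0.08 e on N7 at the transition state.

Only now the energies, and first the convention: unless something else is named, an energy here is an electronic energy at ωB97M-V/def2-TZVP on geometries from B3LYP-D3(BJ)/def2-SVP in the gas phase, and a barrier is counted from the minimum at the reactant end of the path. What does the ring cost once it is made? The computed answer is a 20.3 kcal/mol reaction energy in electronic energy between the minima at the two ends of the path at ωB97M-V/def2-TZVP//B3LYP-D3(BJ)/def2-SVP in the gas phase. Does the height of the climb depend on the functional? Two other treatments give a 60.4 kcal/mol barrier in electronic energy above the minimum at the reactant end of the path at B3LYP-D3(BJ)/def2-SVP in the gas phase and a 63.6 kcal/mol barrier in electronic energy above the minimum at the reactant end of the path at M06-2X/def2-TZVP//B3LYP-D3(BJ)/def2-SVP in the gas phase. The reference treatment yields a 62.0 kcal/mol barrier in electronic energy above the minimum at the reactant end of the path at ωB97M-V/def2-TZVP//B3LYP-D3(BJ)/def2-SVP in the gas phase. As for the height, the blind forecast of 44.0 kcal/mol for the barrier in electronic energy above the minimum at the reactant end of the path at ωB97M-V/def2-TZVP//B3LYP-D3(BJ)/def2-SVP in the gas phase was 18.0 kcal/mol too low.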